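A: Take the bonds in `C[C@@H:6]1[C:1](=O)[CH:4]=[C:5]1C(F)(F)F>>C/[CH:6]=[C:5](/C(F)(F)F)[CH:4]=[C:1]=O`. C1-C6 breaks, and no new bond joins two atoms that were apart.

B: What else changes between the two drawings?

A: C5-C6 rises to a double bond, C1-C4 rises to a double bond, and C4-C5 drops to a single bond. The reactant is a four-membered ring. Its carbonyl oxygen stands on C1, its methyl group on C6 and its trifluoromethyl group on C5, and each stays on that atom. As drawn, from left to right, this step is an electrocyclic ring opening of a cyclobutenone to a vinylketene.

B: Does the drawn product keep a ring?

A: It keeps none. The chain runs from the methyl group through C6, C5 and C4 to C1, which ends in the oxygen.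

B: Then here is what is open. How high is the barrier of this step? From which starting point is it counted? What happens to the number at other levels on the same geometries, and what happens with a solvent model? Where does the step end?

A: Start with what is being counted. What follows is electronic energy at ωB97M-V/def2-TZVP on geometries from B3LYP-D3(BJ)/def2-SVP in the gas phase, with each barrier counted from the reactant at its lowest located minimum, wherever nothing else is named. The calculation gives a barrier of 32.0 kcal/mol in electronic energy above the reactant at its lowest located minimum at ωB97M-V/def2-TZVP//B3LYP-D3(BJ)/def2-SVP in the gas phase.

B: One molecule goes in here. What other starting point is there?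

A: The minimum at the reactant end of the path is a starting point of its own. This path shows a barrier of 32.0 kcal/mol in electronic energy above the minimum at the reactant end of the path at ωB97M-V/def2-TZVP//B3LYP-D3(BJ)/def2-SVP in the gas phase.

B: Now hold the geometries and change the level. What does each one give?

A: On the geometries optimised at B3LYP-D3(BJ)/def2-SVP, the saddle point's and those of the minima on both sides, the barrier in electronic energy above the reactant at its lowest located minimum in the gas phase comes to 29.0 kcal/mol at B3LYP-D3(BJ)/def2-SVP, 31.4 kcal/mol at M06-2X/6-311+G(d,p), 32.4 kcal/mol at M06-2X/6-31G(d), 30.4 kcal/mol at PBE0-D3(BJ)/def2-TZVP and 32.0 kcal/mol at ωB97M-V/def2-TZVP.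

B: Set each against the level of the geometries themselves. What is the shift with the diffuse basis set?

A: Going from B3LYP-D3(BJ)/def2-SVP to M06-2X/6-311+G(d,p)//B3LYP-D3(BJ)/def2-SVP, in electronic energy in the gas phase, raises the barrier, counted from the reactant at its lowest located minimum, by 2.4 kcal/mol.

B: And with the other basis set on that functional?

A: Going from B3LYP-D3(BJ)/def2-SVP to M06-2X/6-31G(d)//B3LYP-D3(BJ)/def2-SVP, in electronic energy in the gas phase, raises the barrier, counted from the reactant at its lowest located minimum, by 3.4 kcal/mol.

B: And the remaining level?

A: Going from B3LYP-D3(BJ)/def2-SVP to PBE0-D3(BJ)/def2-TZVP//B3LYP-D3(BJ)/def2-SVP, in electronic energy in the gas phase, raises the barrier, counted from the reactant at its lowest located minimum, by 1.4 kcal/mol.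

B: Solvent models come last. What do the two models give for the first solvent?

A: At B3LYP-D3(BJ)/def2-SVP, in electronic energy, a conductor-like polarizable continuum model of acetonitrile in place of the gas phase raises the barrier, counted from the reactant at its lowest located minimum, by 1.4 kcal/mol. Next, at B3LYP-D3(BJ)/def2-SVP, in electronic energy, the SMD (solvation model based on density) continuum model of acetonitrile in place of the gas phase raises the barrier, counted from the reactant at its lowest located minimum, by 1.9 kcal/mol.

B: And for the second solvent?

A: At B3LYP-D3(BJ)/def2-SVP, in electronic energy, a conductor-like polarizable continuum model of toluene in place of the gas phase moves the barrier, counted from the reactant at its lowest located minimum, by 0.8 kcal/mol: the two values count as about the same. Next, at B3LYP-D3(BJ)/def2-SVP, in electronic energy, the SMD (solvation model based on density) continuum model of toluene in place of the gas phase raises the barrier, counted from the reactant at its lowest located minimum, by 1.3 kcal/mol.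

B: Where does the step lead?

A: The step has a reaction energy of -4.6 kcal/mol in electronic energy between the minima at the two ends of the path at ωB97M-V/def2-TZVP//B3LYP-D3(BJ)/def2-SVP in the gas phase. The path shows a reaction energy of -6.7 kcal/mol in electronic energy between the minima at the two ends of the path at B3LYP-D3(BJ)/def2-SVP in the gas phase.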